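The ring of atoms in which the bonds change can be read from the reaction as drawn: `CC(=O)[C:9]#[N+:3][O-:1].COC[C:2](C(F)F)=[O:6]>>COC[C@:2]1(C(F)F)[O:1][N:3]=[C:9](C(C)=O)[O:6]1`. As drawn, from left to right, this step is a 1,3-dipolar cycloaddition of a nitrile oxide to a carbonyl group.

Which atoms make up that ring? At the saddle point the reacting atoms form a ring of five: C9, N3 and O1 from the nitrile oxide `CC(=O)[C:9]#[N+:3][O-:1]`, and C2 and O6 from the ketone `COC[C:2](=[O:6])C(F)F`. Going round it, C9 is linked to N3, N3 to O1, O1 to C2, C2 to O6, and O6 back to C9.

What does each molecule bring to those atoms? In the nitrile oxide, C9 is joined to N3 by a triple bond, N3 carries a formal positive charge, and O1 carries a formal negative charge. C9 also bears an acetyl group, attached through its carbonyl carbon. In the ketone, C2 is joined to O6 by a double bond. C2 also bears a difluoromethyl group and a methoxymethyl group, so both fluorines sit on a carbon next to C2, and the ether oxygen lies one carbon away from C2 on the other side.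

Which bonds change? Two bonds form: C9-O6 joins the ketone oxygen to the nitrile oxide carbon, and O1-C2 joins the nitrile oxide oxygen to the ketone carbon. O6-C2 drops to a single bond. C9-N3 is drawn as a triple bond on the left and as a double bond on the right. N3-O1 is drawn as a single bond on both sides of the arrow. No bond is marked as breaking, and the product holds every atom of both molecules.

What stands at the end? The product is `COC[C@:2]1(C(F)F)[O:1][N:3]=[C:9](C(C)=O)[O:6]1`. Its ring has five members, in the order O1, N3, C9, O6, C2, and the formal charges of the nitrile oxide are gone. C9 keeps its acetyl group and now carries O6. C2 carries O1, O6, the difluoromethyl group and the methoxymethyl group, four different substituents, and it is drawn as a stereocentre with one configuration.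

A bond's progress is the share made of its change in Wiberg bond order from end to end of the path; the energies, electronic, in the gas phase, at B3LYP-D3(BJ)/def2-SVP, count from the complex of the two partners. This step's barrier is 17.4 kcal/mol and its reaction energy -21.1 kcal/mol. At the saddle point C9-O6 measures 1.96 Å (bond order 0.32) and O1-C2 measures 2.10 Å (bond order 0.30).

31%: so far, on the mean, the two forming bonds have come at the saddle point; over 50 steps of the class, computed alike, the median is 30%, and the middle eight tenths run from 27% to 31%: this step lies at the upper edge of that span, within a point of its end. Cut in two at their median reaction energy, -28.4 kcal/mol, these steps part so: the more downhill half has its saddle points at a median of 29%, the other half at 31%: in this class the bonds have come less far at the saddle points of the more downhill steps; this step is of the less downhill half. Three classes, computed alike and ordered by their median reaction energies, each with that median and, behind it, the median of how far the bonds have come at its saddle points: a [4+2] cycloaddition of an alpha-oxoketene with an alkyne to a 4H-pyran-4-one, 244 steps: -58.4 kcal/mol, 24%; this step's class, 50 steps: -28.4 kcal/mol, 30%; a [1,5]-sigmatropic shift of an acyl group around a cyclopentadiene ring, 138 steps: -1.4 kcal/mol, 50%. Within 3 points of the median of this step's class: there lie eight of ten or more of its steps, and so much a next step of the class has to allow for; less far the more downhill that next step is. This step's reaction energy is better taken from ωB97M-V/def2-TZVP, which on the same geometries gives -30.0 kcal/mol. At ωB97M-V/def2-TZVP the median reaction energy for this step's class would be about -38 kcal/mol in place of -28.4 kcal/mol.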